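The forecaster could see the drawn structures, the bonds that change, and the level and medium of the calculation; it could see no energy, no length and no bond order. The reactant `C[C:8]1(C)[C:5](N)=[C:3](N)[CH:4]1C` is a ring of four carbon atoms. C5 and C3 are joined by the ring's double bond, and each bears an amino group. C8 bears two methyl groups, and C4 bears one methyl group and one hydrogen atom. The product `C[C:8](C)=[C:5](N)/[C:3](N)=[CH:4]\C` is an open chain with the same substituents. Between the two drawings C8-C4 breaks, C5-C8 rises to a double bond, C5-C3 drops to a single bond, and C3-C4 rises to a double bond. The four reacting atoms form a ring of four atoms at the transition state.

The forecaster reasoned that the step is an electrocyclic opening in which the two carbon atoms at the breaking bond rotate in a conrotatory sense. It reasoned that the substituents on the saturated edge press on one another in the reactant, and that stretching the breaking bond should relieve this. The forecaster argued that the two amino groups raise the energy of the ring's pi orbital, and that this orbital should mix with the breaking sigma bond and stabilise the transition state. From both arguments it expected a barrier beneath that of an unsubstituted ring of this kind. The forecaster thought the opened chain would be stabilised by conjugation and by the loss of the small ring. The forecaster pictured the breaking bond as stretched and the termini as partly rotated, and it judged the transition state to be central.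

The question of height needs a convention: what follows is electronic energy at B3LYP-D3/TZVP in the gas phase wherever nothing else is named, with each barrier counted from the reactant as the data set optimised it on its own. The RGD1 data set reports no path followed from this saddle point at a DFT level; it assigned the saddle point to this reaction with a trained classifier; the energies, at B3LYP-D3/TZVP, are the set's own, and the bond orders and charges are ours, at B3LYP-D3(BJ)/def2-SVP on the set's geometries. The data set lists this step in the opposite direction: the side told here as the reactant is the one that it lists as the product, and the barrier told here is counted from the data set's own energies of the saddle point and of that side. For the geometry of the saddle point the calculation gives C8-C4 at 2.23 Å at the transition state. To describe the bonding there a second convention is needed: the bond orders are of Wiberg's kind, in the IAO basis and the charges are IAO charges, at B3LYP-D3(BJ)/def2-SVP on the data set's geometries. The calculation gives C8-C4 with a bond order of 0.51 at the transition state, and on its share of the change, C8-C4 has made 47% of its change in bond order. Around the ring it gives C5-C8 with a bond order of 1.24, C5-C3 with a bond order of 1.43 and C3-C4 with a bond order of 1.27. On the two carbon atoms of the breaking bond the charges come out as 0.02 e on C8 and -0.16 e on C4. For the opening itself the calculation gives a 33.8 kcal/mol barrier in electronic energy at B3LYP-D3/TZVP in the gas phase (above the reactant as the data set optimised it on its own). Between the two sides it gives a reaction energy of -9.4 kcal/mol in electronic energy at B3LYP-D3/TZVP in the gas phase (between the molecules of the two sides, each as the data set optimised it on its own). For the closure of the chain back to the ring it gives a reverse barrier of 43.2 kcal/mol in electronic energy at B3LYP-D3/TZVP in the gas phase (above the product as the data set optimised it on its own).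

The verdicts can now be taken item by item. On the length of the breaking bond: the blind forecast of 2.15 Å for C8-C4 at the transition state came out 0.08 Å too short, which counts as a hit. On the position of the saddle point between the two sides: the blind forecast that the transition state would be central holds: this is a central transition state. On the height of the barrier: the blind forecast of 29.0 kcal/mol for the barrier in electronic energy at B3LYP-D3/TZVP in the gas phase (above the reactant as the data set optimised it on its own) came out 4.8 kcal/mol too low.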